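`CCC[C:3]#[N+:10][CH-:4][C:2](C)=[C:8](C)[CH3:9]`

A propyl group sits on C3, and C3 is triply bonded to N10, which carries the positive charge. N10 is bonded to C4, a carbon with one hydrogen and the negative charge. C4 is bonded to C2, which bears a methyl group and is double-bonded to C8. C8 bears two methyl groups, and one of them is C9, the carbon that carries H9. The step as drawn: `CCC[C:3]#[N+:10][CH-:4][C:2](C)=[C:8](C)[CH3:9]>>CCC/[CH:3]=[N:10]/[CH:4]=[C:2](/C)[C:8](C)=[CH2:9]`. As drawn, from left to right, this step is a [1,6] shift of hydrogen from a methyl group, cis to the dipole on the far carbon of the vinyl group, to the nitrile carbon of a C-vinyl nitrile ylide, giving a 2-azatriene. H9-C9 breaks and H9-C3 forms. C9-C8 rises to a double bond, C8-C2 drops to a single bond, and C2-C4 rises to a double bond. The carbon-nitrogen triple bond at C3 becomes a double bond, and the formal charges on N10 and C4 are gone. The product carries H9 and the propyl group on C3 and a methylene end at C9. On geometries from B3LYP-D3(BJ)/def2-SVP throughout: electronic energies in the gas phase, with barriers from the reactant at its lowest located minimum. 11.0 kcal/mol at B3LYP-D3(BJ)/def2-SVP, 13.7 kcal/mol at ωB97M-V/def2-TZVP: this step's barrier moves by +2.7 kcal/mol between the two. In its class the 166 steps computed alike have a median move of +2.8 kcal/mol; between +2.0 kcal/mol and +3.6 kcal/mol fall eight of ten moves: this step lies inside that span. What carries over to a next step computed alike is the barrier at B3LYP-D3(BJ)/def2-SVP plus the class's median, with an allowance of 0.8 kcal/mol, as an estimate of the barrier at ωB97M-V/def2-TZVP: the sum lay that near in eight of ten or more of the steps counted. This step's own barriers, 11.0 kcal/mol at B3LYP-D3(BJ)/def2-SVP and 13.7 kcal/mol at ωB97M-V/def2-TZVP, differ by 2.7 kcal/mol; the sum comes to 13.8 kcal/mol with the median, 0.1 kcal/mol away: within the allowance. The 166 steps counted include this step.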